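In `CC(C)c1ccc[c:8]([C:5](=O)[N:9]=[N+:4]=[N-:3])c1>>CC(C)c1ccc[c:8]([N:9]=[C:5]=O)c1.[N:4]#[N:3]`, the ring carbon C8 carries the carbonyl carbon C5, C5 carries the azide chain through N9, and the isopropyl group stands meta to C8 on the benzene ring. The step drawn here, read from left to right, is a Curtius rearrangement. The reactant `CC(C)c1ccc[c:8]([C:5](=O)[N:9]=[N+:4]=[N-:3])c1` is an acyl azide, one molecule with a three-nitrogen chain N9, N4, N3 that bears a formal positive charge on N4 and a formal negative charge on N3. The product side holds two molecules: the aryl isocyanate `CC(C)c1ccc[c:8]([N:9]=[C:5]=O)c1` and dinitrogen `[N:4]#[N:3]`. The new bond is C8-N9, which places the ring on nitrogen. C8-C5 breaks, which detaches the carbonyl carbon from the ring, and N9-N4, drawn double in the azide, breaks, which separates dinitrogen from the remainder of the chain. C5-N9, drawn single in the reactant, rises to a double bond in the isocyanate group. N9 has C5 and N4 as its partners in the azide, and C5 and C8 in the isocyanate group. N4-N3, drawn double in the azide, is drawn triple in dinitrogen, and the formal charges on N4 and N3 are absent from the product side. Energies, geometries and harmonic frequencies alike come from B3LYP-D3(BJ)/def2-SVP, gas phase; in this class one molecule becomes two; for both reaction energies the reactant side's energy is taken off the product side's: a difference between the separate, relaxed molecules of the two sides; each species counts as an ideal gas at 1 atm, 298.15 K. For this step the calculation gives a reaction energy of -43.8 kcal/mol in electronic energy and of -56.7 kcal/mol in free energy: its correction is -12.9 kcal/mol. -11.1 kcal/mol is the entropy term by itself: splitting one molecule into two trades vibration for translation and rotation; zero-point energy and thermal enthalpy make up the other -1.8 kcal/mol of the correction. Class aside, over 8,144 computed steps in which one molecule becomes two, none larger than 24 non-hydrogen atoms, the correction has a median of -15.1 kcal/mol, and four in five lie between -17.1 kcal/mol and -13.3 kcal/mol; without a class to go by, the estimate is the electronic reaction energy less 15.1 kcal/mol, give or take 2.0 kcal/mol. The margin is too narrow for some kinds of splitting, though, which take off about 18 kcal/mol. In this class by itself 224 steps are counted: a median correction of -12.7 kcal/mol, with four in five from -13.3 kcal/mol to -12.0 kcal/mol; this step lies inside that range. With the class known, take 12.7 kcal/mol off a further step's electronic reaction energy to get the one in free energy, with a margin of 0.7 kcal/mol, as far as that range reaches from the median; such a margin covers the correction alone and says nothing of how accurate either reaction energy is. For this step the coarser estimate is -58.9 kcal/mol, the computed value -56.7 kcal/mol: 2.2 kcal/mol away, outside the coarser rule's margin of 2.0 kcal/mol. By the class's rule the estimate is -43.8 kcal/mol less 12.7 kcal/mol, or -56.5 kcal/mol: a gap of 0.2 kcal/mol to the computed -56.7 kcal/mol, inside that rule's margin of 0.7 kcal/mol; on this step the class's rule is the closer of the two. With the geometries unchanged, a better level, ωB97M-V/def2-TZVP, gives this step an electronic reaction energy of -52.9 kcal/mol.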